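What sits on the atoms that react? In `CO[C:9]([CH2:2][CH2:7][C:8](Cl)=[CH2:5])=[CH2:4]>>CO[C:9](=[CH2:2])[CH2:4][CH2:5][C:8](Cl)=[CH2:7]` a methoxy group stands on C9 and a chlorine on C8. C4 and C5 are methylene ends, and C2 and C7 are the two methylene carbons of the chain. What has to change? C5-C4 forms and C7-C2 breaks. C8-C7 rises to a double bond and C2-C9 rises to a double bond, while C5-C8 drops to a single bond and C9-C4 drops to a single bond.

As drawn, from left to right, this step is a Cope rearrangement. The molecules on the two sides of this step are the same, though atoms have changed places: the step is degenerate.

What shape does the path take? At the saddle point the reacting atoms form a ring of six atoms, and they lie roughly as in the boat form of cyclohexane.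

What could be foreseen from the structures alone? The forecaster reasoned that C9 and C8 would become the most radical-like positions of that ring. It expected the methoxy group to stabilise such a centre noticeably and the chlorine to do so more weakly. It reasoned that this help should bring the barrier of the bare diene down. The forecaster expected the boat to carry a penalty over the chair from repulsion between the parallel allyl halves. The forecaster reasoned that reactant and product were the same compound, so it expected the reaction energy to vanish.

A number means nothing until its terms are fixed: what kind of energy, and counted from where? Unless something else is named, an energy here is an electronic energy at ωB97M-V/def2-TZVP on geometries from B3LYP-D3(BJ)/def2-SVP in the gas phase and a barrier is counted from the reactant at its lowest located minimum.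

How high, then, is the saddle point? The calculation gives a barrier of 48.5 kcal/mol in electronic energy above the reactant at its lowest located minimum at ωB97M-V/def2-TZVP//B3LYP-D3(BJ)/def2-SVP in the gas phase. The blind forecast of 38.0 kcal/mol for the barrier in electronic energy above the reactant at its lowest located minimum at ωB97M-V/def2-TZVP//B3LYP-D3(BJ)/def2-SVP in the gas phase lies 10.5 kcal/mol under the calculated value.

Does the figure depend on where the count begins? A second start gives a barrier of 42.2 kcal/mol in electronic energy above the minimum at the reactant end of the path at ωB97M-V/def2-TZVP//B3LYP-D3(BJ)/def2-SVP in the gas phase.

Does the figure stay put when the level changes? Level after level on the same structures (the saddle point and the minima on both sides, from B3LYP-D3(BJ)/def2-SVP), the barrier in electronic energy above the reactant at its lowest located minimum in the gas phase reads 41.6 kcal/mol at B3LYP-D3(BJ)/def2-SVP, 41.5 kcal/mol at B3LYP-D3(BJ)/def2-TZVP, 46.3 kcal/mol at M06-2X/6-31G(d), 48.4 kcal/mol at ωB97X-D/def2-TZVP and 48.5 kcal/mol at ωB97M-V/def2-TZVP. How far does each one stand from the level of the geometry? Set against B3LYP-D3(BJ)/def2-SVP, B3LYP-D3(BJ)/def2-TZVP//B3LYP-D3(BJ)/def2-SVP moves the barrier, counted from the reactant at its lowest located minimum, by 0.1 kcal/mol: the two values count as about the same; both barriers are in electronic energy in the gas phase. In the second comparison, set against B3LYP-D3(BJ)/def2-SVP, M06-2X/6-31G(d)//B3LYP-D3(BJ)/def2-SVP raises the barrier, counted from the reactant at its lowest located minimum, by 4.7 kcal/mol; both barriers are in electronic energy in the gas phase. Third, set against B3LYP-D3(BJ)/def2-SVP, ωB97X-D/def2-TZVP//B3LYP-D3(BJ)/def2-SVP raises the barrier, counted from the reactant at its lowest located minimum, by 6.8 kcal/mol; both barriers are in electronic energy in the gas phase.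

Does a surrounding continuum change the count? The barrier, counted from the reactant at its lowest located minimum, moves by 0.8 kcal/mol on the way from the gas phase into a conductor-like polarizable continuum model of acetonitrile, at B3LYP-D3(BJ)/def2-SVP, in electronic energy: the two values count as about the same, and the barrier, counted from the reactant at its lowest located minimum, moves by 0.6 kcal/mol on the way from the gas phase into the SMD (solvation model based on density) continuum model of acetonitrile, at B3LYP-D3(BJ)/def2-SVP, in electronic energy: the two values count as about the same. For the other medium, the barrier, counted from the reactant at its lowest located minimum, moves by 0.4 kcal/mol on the way from the gas phase into a conductor-like polarizable continuum model of toluene, at B3LYP-D3(BJ)/def2-SVP, in electronic energy: the two values count as about the same, and the barrier, counted from the reactant at its lowest located minimum, moves by 0.2 kcal/mol on the way from the gas phase into the SMD (solvation model based on density) continuum model of toluene, at B3LYP-D3(BJ)/def2-SVP, in electronic energy: the two values count as about the same.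

One question remains: where does the step lead? The step has a reaction energy of -4.5 kcal/mol in electronic energy between the minima at the two ends of the path at ωB97M-V/def2-TZVP//B3LYP-D3(BJ)/def2-SVP in the gas phase. It also shows a reaction energy of -4.3 kcal/mol in electronic energy between the minima at the two ends of the path at B3LYP-D3(BJ)/def2-SVP in the gas phase. The calculation adds a reaction energy of 0.0 kcal/mol in electronic energy between the reactant and the product, each at its lowest located minimum at ωB97M-V/def2-TZVP//B3LYP-D3(BJ)/def2-SVP in the gas phase. The blind forecast of 0.0 kcal/mol for the reaction energy in electronic energy between the reactant and the product, each at its lowest located minimum at ωB97M-V/def2-TZVP//B3LYP-D3(BJ)/def2-SVP in the gas phase is exactly the calculated value and counts as a hit.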